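Notes on two ketenes joining. In `CCC=[C:9]=[O:7]` the chain carbon next to C9 carries an ethyl group and one hydrogen, and C9 stands between that chain carbon and O7, double-bonded to both. In `CC[C:8](C)=[C:5]=O` C8 carries a methyl group and an ethyl group and no hydrogen, and it is double-bonded to C5, which holds an unlabelled oxygen by a second double bond. So C9 and C5 are the middle carbons of their ketenes, and O7 and C8 are end atoms.

Now the product, `CC/C=[C:9]1\[O:7][C:5](=O)[C@@:8]1(C)CC`. It holds a four-membered ring of three carbons and one oxygen. Walking round it from C9: O7, C5, C8, and back to C9. Each ketene has put two neighbouring atoms into the ring, O7 and C9 from one, C5 and C8 from the other. Those two pairs were double-bonded in the ketenes and are singly bonded in the ring: C9-O7 drops to a single bond and C8-C5 drops to a single bond. The two joins between the pairs are the new bonds. C8-C9 forms, end carbon to middle carbon, and C5-O7 forms, end oxygen to middle carbon. Worth keeping straight: the unlabelled oxygen on C5 stays out of the ring as a carbonyl oxygen, so the ring oxygen is O7, from the other ketene. C9 keeps its double bond to the chain carbon, which lies outside the ring and still bears the ethyl group. C8 ends up with four carbon neighbours: its methyl group, its ethyl group, C5 and C9, and it is drawn as a stereocentre. All four changes belong to this one step.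

No structure was relaxed in a solvent: each number there rests on single points at the gas-phase geometries and is set against the gas phase; energies are electronic, at B3LYP-D3(BJ)/def2-SVP, the barrier counted from the complex of the two partners; 0.5 kcal/mol or less counts as about the same. For the ring closure the calculation finds a barrier of 20.0 kcal/mol in the gas phase. The conductor-like model lowers the barrier by 5.8 kcal/mol in acetonitrile and lowers it by 3.1 kcal/mol in toluene. SMD lowers the barrier by 5.6 kcal/mol in acetonitrile and lowers it by 2.5 kcal/mol in toluene. For toluene SMD leaves the barrier 0.6 kcal/mol above the conductor-like model's, the larger of the two gaps between the models. By charge is meant the IAO charge. The labelled atoms are C9 and O7 of the ketene with the single ethyl group and C8 and C5 of the ketene with the methyl and ethyl groups: C8-C9 forms, C5-O7 forms, C8-C5 drops to a single bond, and C9-O7 drops to a single bond. Signs aside, the labelled atoms bear about as much charge at the transition state as at the reactant end of the path. In every 100 steps computed alike whose labelled atoms bear about as much charge, signs aside, at the transition state, acetonitrile in the conductor-like model lowers the barrier in 55, raises it in 12 and leaves it about the same in 33: this step belongs to the 55 with the lower barrier; in SMD acetonitrile lowers this step's barrier.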